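In the reaction `Fc1ccc([C:1]#[N+:3][CH2-:9])cc1.C[C@H](Br)[CH:5]=[O:6]>>C[C@H](Br)[C@@H:5]1[C:1](c2ccc(F)cc2)=[N:3][CH2:9][O:6]1`, a para-fluorophenyl ring sits on C1, a methylene carbon, C9, sits on N3, and next to the aldehyde carbon C5 stands a carbon bearing bromine, a methyl group and a hydrogen. As drawn, from left to right, this step is a 1,3-dipolar cycloaddition of a nitrile ylide to a carbonyl group. The ylide `[CH2-:9][N+:3]#[C:1]c1ccc(F)cc1` is an open chain of C1, N3 and C9. C1 is joined to N3 by a triple bond, N3 carries a formal positive charge, and C9, with its two hydrogens, carries a formal negative charge. The carbonyl compound `C[C@H](Br)[CH:5]=[O:6]` is an aldehyde in which C5 bears one hydrogen and is double-bonded to O6; the carbon bearing bromine is a stereocentre as drawn. The product `C[C@H](Br)[C@H:5]1[O:6][CH2:9][N:3]=[C:1]1c1ccc(F)cc1` is an uncharged compound with a five-membered ring. The ring runs from C5 through C1, N3, C9 and O6 and back to C5. Two bonds form: the new bond C1-C5 joins the aryl-bearing carbon of the ylide to the aldehyde carbon, and the new bond C9-O6 joins the methylene carbon to the carbonyl oxygen. No bond is drawn as broken outright. C5-O6 drops to a single bond, and the link between C1 and N3 is drawn double on the product side. C5 now bears a hydrogen, O6, C1 and the bromine-bearing carbon, and it is drawn as a second stereocentre.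

Electronic energies in the gas phase are used throughout; both levels are run on one set of geometries, from B3LYP-D3(BJ)/def2-SVP; by reaction energy is meant the difference between the separate, relaxed molecules of the two sides. This step's reaction energy reads -58.4 kcal/mol at B3LYP-D3(BJ)/def2-SVP and -53.6 kcal/mol at B3LYP-D3(BJ)/def2-TZVP; that is a shift of +4.8 kcal/mol. Among the 51 steps counted for this class, shifts run from +3.8 kcal/mol to +7.0 kcal/mol in eight cases of ten, with a median of +4.8 kcal/mol; this step is among those counted and lies inside that span. For a further step in this class, its reaction energy at B3LYP-D3(BJ)/def2-SVP plus 4.8 kcal/mol stands for the one at B3LYP-D3(BJ)/def2-TZVP, give or take 2.2 kcal/mol (how far that span reaches from its median); that margin is on the change of level alone. On this step -58.4 kcal/mol plus 4.8 kcal/mol gives -53.6 kcal/mol, which is the value computed at B3LYP-D3(BJ)/def2-TZVP to the tenth. This step's reaction energy is better taken from ωB97M-V/def2-TZVP, which on the same geometries gives -64.5 kcal/mol.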